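Look at the two molecules as drawn before you think about any energy. The diene `[CH2:9]=[CH:1][C:8](=[CH2:2])C` carries a methyl group on C8, and C8 stands between the methylene end C2 and the carbon C1, which leads on to the other methylene end, C9. Its partner `O=C/[CH:3]=[CH:5]/C(F)(F)F` has a double bond C3-C5, with an aldehyde group on C3 and a trifluoromethyl group on C5. With labels the whole step is `C[C:8]([CH:1]=[CH2:9])=[CH2:2].O=C/[CH:3]=[CH:5]/C(F)(F)F>>C[C:8]1=[CH:1][CH2:9][C@H:3](C=O)[C@@H:5](C(F)(F)F)[CH2:2]1`.

Which bonds must change? Two new bonds appear: C9-C3 forms and C2-C5 forms. C9-C1 drops to a single bond, C8-C2 drops to a single bond, C3-C5 drops to a single bond, and C1-C8 rises to a double bond. The product `CC1=CC[C@H](C=O)[C@@H](C(F)(F)F)C1` is a cyclohexene with the aldehyde group and the trifluoromethyl group on neighbouring ring carbons. At the saddle point the reacting atoms form a ring of six atoms, the diene is s-cis and the approach is exo.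

You now need a convention for the energies: the level is B3LYP-D3(BJ)/def2-SVP in the gas phase and the energies are given in electronic energy, unless something else is named; a barrier is counted from the separated molecules. The saddle point and the minima on both sides were optimised there, and every other level is a single point on those structures. How does the barrier of this step differ when you ask another level? And by how much in each case?

Take the shifts one by one, beginning with the same functional in another basis set. In electronic energy in the gas phase, the change from B3LYP-D3(BJ)/def2-SVP to B3LYP-D3(BJ)/def2-TZVP//B3LYP-D3(BJ)/def2-SVP raises the barrier, counted from the separated molecules, by 5.7 kcal/mol. Next comes a different level altogether. In electronic energy in the gas phase, the change from B3LYP-D3(BJ)/def2-SVP to M06-2X/6-31G(d)//B3LYP-D3(BJ)/def2-SVP raises the barrier, counted from the separated molecules, by 2.5 kcal/mol. What about the third? In electronic energy in the gas phase, the change from B3LYP-D3(BJ)/def2-SVP to PBE0-D3(BJ)/def2-TZVP//B3LYP-D3(BJ)/def2-SVP raises the barrier, counted from the separated molecules, by 3.1 kcal/mol. One remains. In electronic energy in the gas phase, the change from B3LYP-D3(BJ)/def2-SVP to ωB97X-D/def2-SVP//B3LYP-D3(BJ)/def2-SVP raises the barrier, counted from the separated molecules, by 4.1 kcal/mol.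

Now you can set the barriers themselves side by side, in the same order: the barrier in electronic energy above the separated molecules in the gas phase, always with the saddle point and the minima on both sides as optimised at B3LYP-D3(BJ)/def2-SVP, comes to 5.2 kcal/mol at B3LYP-D3(BJ)/def2-SVP, 10.9 kcal/mol at B3LYP-D3(BJ)/def2-TZVP, 7.7 kcal/mol at M06-2X/6-31G(d), 8.3 kcal/mol at PBE0-D3(BJ)/def2-TZVP and 9.3 kcal/mol at ωB97X-D/def2-SVP.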